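Look at what sits around the reacting atoms in `[CH2:10]=[C:3](C)[CH2:7][N:4]([CH3:1])[CH:6]=O`. The nitrogen N4 carries three groups: a methyl group, a formyl group and a methylene group that hangs on an alkene carbon. That alkene carbon, C3, also bears a methyl group and is double-bonded to a terminal methylene, C10. The nitrogen with its formyl group and the alkene are thus one carbon apart, and two rearrangements can be drawn from this one molecule.

Channel 1 is written `C[C:3](C[N:4](C)[CH:6]=O)=[CH2:10]>>C[C:3]1([CH2:10][CH:6]=O)C[N:4]1C`. The formyl carbon C6 is bonded to N4 in the reactant and to C10 in the product. N4-C6 breaks, C6-C10 forms and N4-C3 forms, which closes a three-membered ring of nitrogen and two carbons. C3-C10 drops to a single bond. The four reacting atoms make a ring of four at the saddle point, and the product is one molecule, `CN1CC1(C)CC=O`.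

Channel 2 is written `C[C:3](=[CH2:10])[CH2:7][N:4](C=O)[CH3:1]>>O=C[N:4]=[CH2:1].C[C:3]([CH3:10])=[CH2:7]`. Here a hydrogen of the methyl group on nitrogen, H1, is bonded to C1 in the reactant and to C10 in the product. H1-C1 breaks, C10-H1 forms and C7-N4 breaks. The reacting atoms make a ring of six at the saddle point, and the product side holds two molecules, `C=NC=O` and `C=C(C)C`.

The forecaster reasoned that the comparison would hang on the size of the cyclic transition state each channel demands. It reasoned that a six-membered ring should be a comfortable size for handing over a hydrogen, and that the two fragments formed would carry no small ring. The forecaster thought that channel 1 would ask for much more. It reasoned that the bond between nitrogen and the formyl carbon should be strengthened by the nitrogen lone pair, and that breaking it while nitrogen bonds to the inner alkene carbon would give a tight transition state. The forecaster expected that channel 2 would have the lower barrier by a clear gap.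

Now the geometry of each saddle point. For channel 1 the calculation gives 1.78 Å for C6-C10 and 1.86 Å for N4-C3 and 1.58 Å for N4-C6 at the transition state of channel 1. For channel 2 it gives 1.36 Å for C10-H1 and 1.38 Å for H1-C1 and 2.09 Å for C7-N4 at the transition state of channel 2. On the two bonds to the moving hydrogen: C10-H1 at the transition state of channel 2, 1.36 Å, and H1-C1, 1.38 Å, are about the same.

A word on the measure used next: by bond order is meant the Wiberg bond order in the IAO basis, at B3LYP-D3(BJ)/def2-SVP on the data set's geometries. In channel 1, on average the three forming and breaking bonds stand at 50% of their change in bond order at the transition state of channel 1, and at the transition state of channel 1, C6-C10 is further along than N4-C3. In channel 2, on average the three forming and breaking bonds stand at 54% of their change in bond order at the transition state of channel 2, and at the transition state of channel 2, H1-C1 and C10-H1 are about equally far along. On where both saddle points lie: the transition state is central in both channels. On how evenly the bonds change: the synchronicity at the transition state of channel 2, 0.94, is larger than that at the transition state of channel 1, 0.86.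

Next the energies, and the convention for them: barriers are counted from the reactant as the data set optimised it on its own; unless something else is named they are given in electronic energy, in the gas phase, at B3LYP-D3/TZVP. The energies are the RGD1 data set's own, at B3LYP-D3/TZVP; the set assigned each saddle point to its reaction with a trained classifier and reports no path followed from any of them at a DFT level; bond orders and charges are ours, at B3LYP-D3(BJ)/def2-SVP on the data set's geometries.

On the two product sides the calculation finds that the reaction energy in electronic energy at B3LYP-D3/TZVP in the gas phase (between the molecules of the two sides, each as the data set optimised it on its own) on channel 2, 28.5 kcal/mol, is lower than that on channel 1, 31.8 kcal/mol.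

On which barrier is which: the blind forecast that channel 2 would have the lower barrier holds: the barrier in electronic energy at B3LYP-D3/TZVP in the gas phase (above the reactant as the data set optimised it on its own) on channel 2, 57.4 kcal/mol, is lower than that on channel 1, 70.4 kcal/mol. The calculation finds that the barrier in electronic energy at B3LYP-D3/TZVP in the gas phase (above the reactant as the data set optimised it on its own) of channel 2 lies 13.0 kcal/mol below that of channel 1. Within these two rearrangements, channel 2 is favoured over channel 1, of the channels that the data set holds from this reactant. On the size of the gap: the blind forecast of 15.0 kcal/mol for the gap by which channel 2 would lie below the other, both barriers taken in electronic energy at B3LYP-D3/TZVP in the gas phase (above the reactant as the data set optimised it on its own), came out 2.0 kcal/mol too large, which counts as a hit.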